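I start with what is drawn. The diene is `[CH2:1]=[CH:3]/[CH:5]=[CH:9]\C`, and its C9 end carries a methyl group while C1 is a bare methylene end. The partner is `[CH2:8]=[CH:6]C(=O)OC`, with the ester group on C6 and a plain methylene at C8. The whole change is `C/[CH:9]=[CH:5]\[CH:3]=[CH2:1].COC(=O)[CH:6]=[CH2:8]>>COC(=O)[C@H:6]1[CH2:1][CH:3]=[CH:5][C@@H:9](C)[CH2:8]1`. C1-C6 forms. C9-C8 forms. C3-C5 rises to a double bond. C1-C3 drops to a single bond, C5-C9 drops to a single bond, and C6-C8 drops to a single bond. The product is a six-membered ring with one double bond, a methyl group and an ester group. The saddle point is the exo one, with the ester carbonyl group s-cis to the C6-C8 double bond, and its reacting atoms form a ring of six atoms.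

What would one say before any number? The forecaster reasoned that the ester group pulls electrons from the alkene and that the methyl group gives a little to the diene. It reasoned that this pairing should keep the barrier moderate. It expected the exo route and the methyl group at C9 to cost something extra. For the reaction energy the forecaster argued that two pi bonds are traded for two sigma bonds, so the step should release plenty of energy.

Now I need a convention: energies are given in electronic energy at ωB97M-V/def2-TZVP//B3LYP-D3(BJ)/def2-SVP in the gas phase, unless something else is named, and a barrier is counted from the separated molecules. On that footing the climb comes out as a 21.9 kcal/mol barrier in electronic energy above the separated molecules at ωB97M-V/def2-TZVP//B3LYP-D3(BJ)/def2-SVP in the gas phase. The blind forecast of 22.0 kcal/mol for the barrier in electronic energy above the separated molecules at ωB97M-V/def2-TZVP//B3LYP-D3(BJ)/def2-SVP in the gas phase came out 0.1 kcal/mol too high, which counts as a hit. Next the other end of the path, where I find a -46.5 kcal/mol reaction energy in electronic energy between the separate, relaxed molecules of the two sides at ωB97M-V/def2-TZVP//B3LYP-D3(BJ)/def2-SVP in the gas phase. On that quantity, the blind forecast of -40.0 kcal/mol for the reaction energy in electronic energy between the separate, relaxed molecules of the two sides at ωB97M-V/def2-TZVP//B3LYP-D3(BJ)/def2-SVP in the gas phase came out 6.5 kcal/mol too high.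

I walk through the kinds of energy. With vibrations at rest, going from electronic energy to electronic energy with zero-point energy at B3LYP-D3(BJ)/def2-SVP in the gas phase raises the barrier, counted from the separated molecules, by 2.2 kcal/mol. One kind further, going from electronic energy to enthalpy at B3LYP-D3(BJ)/def2-SVP in the gas phase raises the barrier, counted from the separated molecules, by 1.2 kcal/mol. Then I turn to the free energy, for which the calculation gives a 37.6 kcal/mol barrier in free energy (harmonic, 1 atm) above the separated molecules at ωB97M-V/def2-TZVP//B3LYP-D3(BJ)/def2-SVP in the gas phase. The free energy of activation is the difference in free energy between the saddle point and the chosen starting point, and it is the quantity that enters the rate. Treating the low modes differently, I get a 38.0 kcal/mol barrier in free energy (low modes after Grimme, 1 atm) above the separated molecules at ωB97M-V/def2-TZVP//B3LYP-D3(BJ)/def2-SVP in the gas phase. Changing the standard state as well leaves a 36.1 kcal/mol barrier in free energy (low modes after Grimme, 1 M) above the separated molecules at ωB97M-V/def2-TZVP//B3LYP-D3(BJ)/def2-SVP in the gas phase.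

Last, the starting point of the count. The two partners form a complex, and from it the same saddle point stands as a 23.2 kcal/mol barrier in electronic energy above the complex of the two partners at ωB97M-V/def2-TZVP//B3LYP-D3(BJ)/def2-SVP in the gas phase. For the free energy, that zero yields a 28.0 kcal/mol barrier in free energy (harmonic, 1 atm) above the complex of the two partners at ωB97M-V/def2-TZVP//B3LYP-D3(BJ)/def2-SVP in the gas phase. As for the distance between the two zeros, counted from the complex of the two partners the barrier in electronic energy at B3LYP-D3(BJ)/def2-SVP in the gas phase is 3.0 kcal/mol higher than counted from the separated molecules. Keep basis-set superposition in mind: with a double-zeta basis, partners that sit close use each other's basis functions, so the complex and the saddle point both come out a few kcal/mol too low relative to the separated molecules.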